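The problem as set: the reaction is `C[C:5](C)([C:4](O)=[O:9])[NH:3]O>>C[C:5]1(C)[O:9][C@@:4]1(O)[NH:3]O`. How high is the barrier, and which of the two forming bonds, N3-C4 or C5-O9, is further along at the transition state? On the convention: what follows is electronic energy at B3LYP-D3/TZVP in the gas phase wherever nothing else is named, with each barrier counted from the reactant as the data set optimised it on its own. The energies are the RGD1 data set's own, at B3LYP-D3/TZVP; the set assigned the saddle point to this reaction with a trained classifier and reports no path followed from it at a DFT level; bond orders and charges are ours, at B3LYP-D3(BJ)/def2-SVP on the data set's geometries.

What has to be known at the outset is which bonds change. In the reactant `C[C:5](C)([NH:3]O)[C:4](=[O:9])O`, C5 carries two methyl groups, the nitrogen N3 with its hydroxyl group, and the carboxyl carbon C4, which is doubly bonded to O9. In the product `C[C:5]1(C)[O:9][C@@:4]1(O)[NH:3]O`, N3 sits on C4, and O9 bridges C4 and C5 in a ring of three atoms. So C5-N3 breaks, N3-C4 forms, C5-O9 forms, and C4-O9 drops to a single bond. The reacting atoms N3, C4, C5 and O9 make up a ring of four atoms at the saddle point.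

What would one say from the structures alone? The forecaster pictured the nitrogen bridging the two carbons while the former carbonyl oxygen bends toward C5. It reasoned that such a shift has no charged centre to drive it and that the carbonyl pi bond is given up in the same motion, so the barrier should be very high. The forecaster thought the methyl groups might support some positive character on C5. It reasoned that the hydroxyl group on nitrogen would not help the nitrogen as a migrating nucleophile. For the geometry, the forecaster expected both forming bonds to be about equally partial, and it expected the nitrogen bridge to be the more advanced of the two.

How high, then? The calculation gives a barrier of 75.5 kcal/mol in electronic energy at B3LYP-D3/TZVP in the gas phase (above the reactant as the data set optimised it on its own). On the barrier: the blind forecast of 62.0 kcal/mol for the barrier in electronic energy at B3LYP-D3/TZVP in the gas phase (above the reactant as the data set optimised it on its own) came out 13.5 kcal/mol too low.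

Where does the product lie? The calculation gives a reaction energy of 35.5 kcal/mol in electronic energy at B3LYP-D3/TZVP in the gas phase (between the molecules of the two sides, each as the data set optimised it on its own). For the way back it leaves a 40.0 kcal/mol reverse barrier in electronic energy at B3LYP-D3/TZVP in the gas phase (above the product as the data set optimised it on its own).

What does the saddle point look like? Its geometry shows lengths of 1.51 Å for N3-C4 and 2.30 Å for C5-O9 and 2.27 Å for C5-N3 at the transition state. On the nitrogen-carbon distance: the forecast of 1.90 Å for N3-C4 came out 0.39 Å too long. On the carbon-oxygen distance: the forecast of 1.95 Å for C5-O9 came out 0.35 Å too short.

Distances alone do not say how much bonding there is, so a measure must be named: the charges are IAO charges and the bond orders are of Wiberg's kind, in the IAO basis, at B3LYP-D3(BJ)/def2-SVP on the data set's geometries. On the two forming bonds: the bond order of N3-C4 at the transition state, 0.82, is larger than that of C5-O9, 0.25. The breaking bond shows a C5-N3 bond order of 0.24 at the transition state, and the former carbonyl bond shows a C4-O9 bond order of 1.25. As shares of each bond's change: N3-C4 stands at 82% of its change in bond order, and C5-O9 stands at 23% of its change in bond order. For the breaking bond, C5-N3 stands at 77% of its change in bond order.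

Where does the charge sit? The calculation puts 0.25 e on C5 and -0.65 e on O9.

How far along is the saddle point overall? On average, the three forming and breaking bonds have made 61% of their change in bond order on average, and the transition state is late.

In short: a barrier of 75.5 kcal/mol in electronic energy at B3LYP-D3/TZVP in the gas phase (above the reactant as the data set optimised it on its own); N3-C4 further along than C5-O9 at the transition state.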